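`[c:2]1([NH:1][C:5]([c:3]2[o:7]ccc2)=[O:6])[cH:4]c(-c2oc3c(n2)nccc3)ccc1F`

A furan ring joined through C3 to the carbonyl carbon C5, and a fluorine-bearing benzene ring joined through C2 to N1, flank the moving part of `[c:2]1([NH:1][C:5]([c:3]2[o:7]ccc2)=[O:6])[cH:4]c(-c2oc3c(n2)nccc3)ccc1F`, compound P. In `c1cc(-c2nn[c:14](s2)[NH:12][C:9](=[O:10])[CH2:11]/C(C)=N/c2ccccn2)ccc1N`, compound Q, the methylene carbon C11 sits on the carbonyl carbon C9, and N12 holds a five-membered ring with two nitrogens and a sulfur through C14. What kind of motion is this? In each the step is a rotation around the carbon-nitrogen bond of an N-aryl amide. All the numbers you meet here come from one place. Geometries and energies were obtained with OrbMol v2 (a neural network potential). At both axes a carbonyl carbon meets a nitrogen holding one hydrogen and one ring carbon. The neighbours part ways on each side: C3 belongs to a ring and C11 does not, while C2 sits in a six-membered ring and C14 in a five-membered one. The molecules differ in more than the groups next to the axis. Away from the axis, compound P has a fused pair of rings on its benzene ring, and compound Q has an imine whose nitrogen holds a pyridine ring.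

Take compound P first. Before the turn C2 of compound P stands on the side of O6, and after the turn H1 does. The torsion O6-C5-N1-C2 of compound P is about 0° before the turn, -64° at the saddle point and about -155° after the turn. The dihedral angle O6-C5-N1-H1 of compound P reads 69° at the transition state, against about -175° before the turn and about 10° after the turn. At the transition state both groups on N1 of compound P lean toward O6, one on each face of the carbonyl plane. What happens to the moving bond? C5-N1 of compound P reads 1.44 Å at the transition state, against 1.37 Å before the turn and 1.38 Å after the turn. And the nitrogen? The total of the bond angles around N1 of compound P reads about 340° at the saddle, against 360° before the turn and 359° after the turn. What about the amide hydrogen and the furan oxygen? The contact H1···O7 of compound P reads 3.4 Å in the transition state, against 2.3 Å before the turn and 3.8 Å after the turn. The group joined through N1-C2 of compound P turns as well. The tilt about N1-C2, counted from flat, of compound P moves from about 60° through about 30° in the transition structure to about 30°. Gas-phase electronic energy is meant, measured from the starting form. You pay a 13.0 kcal/mol barrier for compound P. A single starting conformer stands behind each barrier. The step of compound P ends 2.5 kcal/mol above its start. You then face a return barrier of compound P of 10.5 kcal/mol.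

Now turn to compound Q. Before the turn C14 of compound Q stands on the side of O10, and after the turn H12 does. C9-N12 of compound Q is 1.37 Å before the turn, 1.46 Å at the saddle point and 1.38 Å after the turn. A turn about C11-C9 of compound Q comes with the motion. A turn about N12-C14 of compound Q comes with the motion. The profile here climbs to a saddle point 18.1 kcal/mol above the start for compound Q. The second minimum of compound Q sits 4.5 kcal/mol above the first. What was the model trained on? OrbMol v2 approximates ωB97M-V in def2-TZVPD. How many routes did the search follow? One saddle point was located in each molecule, and others may exist. And how do the two compare? The barrier of compound Q is 5.1 kcal/mol higher than that of compound P.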